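The trifluoroacetyl member is `O=C(C(F)(F)F)[C@@H:1]1[CH2:2][C:3](=O)[O:4]1>>O=[C:3]=[O:4].O=C(C(F)(F)F)[CH:1]=[CH2:2]`, and the propyl member is `CCC[C@H:1]1[CH2:2][C:3](=O)[O:4]1>>CCC[CH:1]=[CH2:2].O=[C:3]=[O:4]`. One class holds both reactions shown: taken from left to right as drawn, either one is a loss of carbon dioxide from a beta-lactone ([2+2] cycloreversion to an alkene).

One group is changed from one structure to the other: a trifluoroacetyl group in the trifluoroacetyl member, a propyl group in the propyl member. On the left-hand side of each reaction stands one molecule with a four-membered ring. Its ring atoms run C1, C2, C3, O4 and back to C1, and C3 also carries a carbonyl oxygen outside the ring. On the right-hand side stand two molecules: carbon dioxide, made up of C3, O4 and that carbonyl oxygen, and an alkene, made up of C1, C2 and the changed group. In both reactions C2-C3 breaks and C1-O4 breaks, and the ring is gone on the right-hand side. C2-C1 rises to a double bond, and O4-C3 rises to a double bond. The changed group sits directly on C1, an atom whose bonds change: on the left-hand side C1 is a ring carbon bonded to O4, and on the right-hand side it is an alkene carbon. In the trifluoroacetyl member the atom attached to C1 is a carbonyl carbon that bears a trifluoromethyl group; in the propyl member it is the methylene end of an unbranched chain of three carbons.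

One definition serves both members: right-hand side less left-hand side, taken between the separate, relaxed molecules of the two sides; two reaction energies within 1.0 kcal/mol of each other are too close to call; otherwise the more negative one is named as the lower; in the solvent model no structure is relaxed again: reactants and products stand as optimised in the gas phase; the reaction energies compared are electronic ones, from the single level B3LYP-D3(BJ)/def2-SVP. In the gas phase, -16.1 kcal/mol is computed as the reaction energy of the trifluoroacetyl member, -6.9 kcal/mol as that of the propyl member; the trifluoroacetyl member's reaction energy is the lower of the two, by 9.2 kcal/mol. In a conductor-like polarizable continuum model of acetonitrile the reaction energy of the trifluoroacetyl member is -12.9 kcal/mol and that of the propyl member -3.3 kcal/mol: a difference of 9.6 kcal/mol, and the trifluoroacetyl member lies lower. Subtracting the trifluoroacetyl member's reaction energy from the propyl member's gives the energy of a formal exchange: the propyl member's reaction forwards, the trifluoroacetyl member's backwards. Between the gas phase and the conductor-like model of acetonitrile the shifts in reaction energy are +3.2 kcal/mol for the trifluoroacetyl member, +3.6 kcal/mol for the propyl member; the difference was +9.2 kcal/mol and becomes +9.6 kcal/mol: a change of 0.4 kcal/mol. In this class, where 196 pairs of 106 reactions are counted, by size, reaction energies shift by 2.7 kcal/mol in the median and differences change by 0.6 kcal/mol; eight in ten differences change by no more than 1.0 kcal/mol; a lower member is named in the gas phase in 140 pairs; in the conductor-like model of acetonitrile that member stays lower in 120, gives way in none, and the call is too close in 20; that count includes this pair. If a further pair from the class is to be judged, estimate the difference in the conductor-like model of acetonitrile by the one in the gas phase; eight times out of ten the two lie within 1.0 kcal/mol; of the 140 ranked pairs the ranking survives in 120; for a single reaction energy the median shift is 2.7 kcal/mol, two times the difference's 0.6 kcal/mol or more; what is measured is the change of medium, not the error of the continuum model. Carried over unchanged, this pair's difference would be off by 0.4 kcal/mol, within the 1.0 kcal/mol allowed; and the trifluoroacetyl member keeps the lower reaction energy from the gas phase to the conductor-like model of acetonitrile.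

How often such an estimate holds was counted on some computed cases of the class; for further cases it may hold less often.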